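Where, between its two neighbours, does the hydrogen stand when this step reaches its transition state? The drawing comes first: `C[Si-:6](C)[S@@H+:7]CCc1ccccc1F>>C[SiH:6](C)[S:7]CCc1ccccc1F`. As drawn, from left to right, this step is a shift of a hydrogen from sulfur to silicon in the Lewis adduct of a silylene with a single thiol molecule, the second half of the insertion into the S-H bond, computed in the gas phase.

On the left, Si6 bears two methyl groups and a formal negative charge. S7 bears a formal positive charge, H7 and a two-carbon chain that ends in a benzene ring, with a fluorine on the ring carbon next to the chain. On the right, both formal charges are gone and the former H7 stands on Si6. Two bonds have to change: Si6-H7 forms and S7-H7 breaks. What has to be known? How long are these two contacts at the saddle point, how much bond does each keep there, and does either run ahead of the other?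

Start with the distances. The path begins with an S7-H7 distance of 1.35 Å at the reactant end of the path and ends with an Si6-H7 distance of 1.50 Å at the product end of the path. Between these ends, the saddle point shows Si6-H7 at 1.71 Å and S7-H7 at 1.60 Å at the transition state.

Lengths say nothing directly about bonding, so how much bond is present in each contact? Bond orders are Wiberg bond orders in the IAO basis and charges are IAO charges, at B3LYP-D3(BJ)/def2-SVP. The saddle point has a bond order of 0.50 for Si6-H7 at the transition state and a bond order of 0.46 for S7-H7. And the Si6-S7 bond, drawn alike on both sides? Its value there is a bond order of 0.66 for Si6-S7.

Has one of the two reacting bonds come further? Si6-H7 has covered 55% of the way to its product bond order, and S7-H7 has covered 54% of the way to its product bond order. Si6-H7 and S7-H7 are about equally far along at the transition state. Where does that place the saddle point on the path? The transition state is central, and the path runs in one stage.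

Which atoms change their charge on the way up, and in which direction? On silicon the calculation has Si6 with a charge of 0.28 e at the reactant end of the path and Si6 with a charge of 0.52 e at the transition state. On sulfur stand S7 with a charge of 0.15 e at the reactant end of the path and S7 with a charge of -0.10 e at the transition state. On the hydrogen itself stand H7 with a charge of 0.10 e at the reactant end of the path and H7 with a charge of 0.06 e at the transition state.

Only the energy remains open. The level is ωB97M-V/def2-TZVP//B3LYP-D3(BJ)/def2-SVP in the gas phase, the energies are given in electronic energy and a barrier is counted from the reactant at its lowest located minimum, unless something else is named. How high is the climb to this saddle point? The computed answer is a barrier of 14.7 kcal/mol at ωB97M-V/def2-TZVP//B3LYP-D3(BJ)/def2-SVP in the gas phase, in electronic energy, above the reactant at its lowest located minimum. And where does the step end? In the calculation it ends with a reaction energy of -54.2 kcal/mol at ωB97M-V/def2-TZVP//B3LYP-D3(BJ)/def2-SVP in the gas phase, in electronic energy, between the reactant and the product, each at its lowest located minimum.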